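The forecaster could see the structures of one step, the bonds that change, the level and the medium. It could see no number of the calculation, and so no energy, no length and no charge. The step as drawn is `C[N:9]=[C:1]=Nc1ccccc1Cl.C[C:2](=[O:3])[OH:8]>>C[NH:9]/[C:1](=N/c1ccccc1Cl)[O:3][C:2](C)=[O:8]`.

As drawn, from left to right, this step is an addition of a carboxylic acid to a carbodiimide over a ring of six, giving the O-acylisourea.

Partner A is `C[N:9]=[C:1]=Nc1ccccc1Cl`, which bears C1 and N9, and partner B is `C[C:2](=[O:3])[OH:8]`, which bears C2, O3, H8 and O8.

Which bonds must change? As drawn, N9-H8 and C1-O3 form and O8-H8 breaks. O3 is the doubly bonded oxygen of partner B, and it ends up bound to C1. H8 passes from O8 to N9. In the same step C2-O8 rises to a double bond. O3-C2 drops to a single bond, and N9-C1 drops to a single bond.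

What could one forecast from these structures? The forecaster reasoned that a cyclic arrangement would let the proton transfer and the carbon-oxygen bond formation proceed together. It thought that N9 should be the natural destination of the proton because N9 carries a methyl group. The forecaster reasoned that the aryl ring and its ortho chlorine would pull density away and ease the attack of O3 on C1. It judged that nothing in partner B should slow the handoff of the proton. From these arguments the forecaster reasoned its way to one figure for the barrier above the complex of the two partners.

What should the saddle point look like? The forecaster pictured the proton partly moved and the carbon-oxygen bond still elongated. It guessed one length for N9-H8 and one for C1-O3. It concluded that the transition state would be central.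

Now the calculation, and how many stages the path has. The path has a single stage, and its saddle point has a single imaginary frequency of 899i cm-1.

How high is that saddle point? Energies are given in enthalpy at ωB97M-V/def2-TZVP//B3LYP-D3(BJ)/def2-SVP in the gas phase, unless something else is named, and a barrier is counted from the complex of the two partners. The calculation arrives at a barrier in enthalpy above the complex of the two partners at ωB97M-V/def2-TZVP//B3LYP-D3(BJ)/def2-SVP in the gas phase that comes to 14.1 kcal/mol. The blind forecast of 13.0 kcal/mol for the barrier in enthalpy above the complex of the two partners at ωB97M-V/def2-TZVP//B3LYP-D3(BJ)/def2-SVP in the gas phase was 1.1 kcal/mol too low, which counts as a hit. For the step as a whole it reports a reaction energy in enthalpy between the minima at the two ends of the path at ωB97M-V/def2-TZVP//B3LYP-D3(BJ)/def2-SVP in the gas phase that comes to -10.8 kcal/mol.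

Where does the proton stand at the saddle point? Its old bond runs from O8-H8 at 1.00 Å at the reactant end of the path to O8-H8 at 1.27 Å at the transition state. The new bond on the nitrogen comes out with N9-H8 at 1.22 Å. The forecast of 1.35 Å for N9-H8 was 0.13 Å too long. That bond settles at N9-H8 at 1.02 Å at the product end of the path.

And the new bond on the central carbon? The optimised structure has C1-O3 at 2.08 Å at the transition state. The forecast of 1.90 Å for C1-O3 was 0.18 Å too short. This bond settles at C1-O3 at 1.40 Å at the product end of the path.

Which motions make up the imaginary mode? O8-H8 makes up 54% of the stretching of the three forming and breaking bonds in the imaginary mode, and N9-H8 makes up 44% of the stretching of the three forming and breaking bonds in the imaginary mode. C1-O3 makes up 2% of the stretching of the three forming and breaking bonds in the imaginary mode.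

The bond orders are of Wiberg's kind, in the IAO basis and the charges are IAO charges, at B3LYP-D3(BJ)/def2-SVP. Where has the charge gone at the saddle point? Partner A has given up 0.16 e of charge at the transition state, and partner B has taken up 0.16 e of charge at the transition state.

How far has each bond come? The computed structure has N9-H8 with a bond order of 0.50 at the transition state, O8-H8 with a bond order of 0.37 and C1-O3 with a bond order of 0.24. The bonds that only change their order stand at C2-O8 with a bond order of 1.41 and O3-C2 with a bond order of 1.47, beside N9-C1 with a bond order of 1.53.

What do these orders come to as progress? N9-H8 has covered 52% of the way to its product bond order, and O8-H8 has covered 53% of the way to its product bond order. C1-O3 has covered 25% of the way to its product bond order. At the transition state, O8-H8 and N9-H8 are about equally far along. At the transition state, C1-O3 is less advanced than N9-H8. The three forming and breaking bonds have made 43% of their change in bond order on average at the transition state. The blind forecast that the transition state would be central holds: the transition state is central.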